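Let us walk through this case together, and begin with what the forecaster had in front of it. It could see the structures and the bonds that change, and it could see no number from the calculation. You start from the same place, so here is the reaction as drawn: `C[C:5](=[CH2:7])/[CH:2]=[C:1](/Cl)[CH3:6]>>C/[C:5]([CH3:7])=[CH:2]/[C:1](Cl)=[CH2:6]`.

As drawn, from left to right, this step is a [1,5]-sigmatropic hydrogen shift.

What can you read off the drawing? On the left, C1 carries the chlorine and the methyl carbon C6, and H6 is one of the hydrogens on C6. C1 is double-bonded to C2, and C2 is joined to C5. C5 carries a methyl group of its own and is double-bonded to the methylene end, C7. On the right, the former H6 sits on C7, and the chlorine is still on C1. So H6-C6 breaks and H6-C7 forms. C6-C1 rises to a double bond and C2-C5 rises to a double bond, while C1-C2 and C5-C7 each drop to a single bond.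

What would somebody reason from this alone? The forecaster reasoned that C6 and C7 must come within reach of each other. It assumed that the lowest minimum of the reactant would hold these two ends apart, and it reasoned that the cost of turning would be folded into the barrier. The forecaster judged shifts of this kind in open-chain dienes to be demanding in themselves. The forecaster thought that the chlorine on C1 would donate some lone-pair density and lower the barrier slightly. The forecaster argued that the methyl groups would make both ends of the shift similarly substituted. The hydrogen should sit roughly midway between the two carbons, with both partial bonds stretched. The forecaster concluded that the transition state would be central, with H6-C6 marginally shorter than H6-C7. It guessed a value for each of these two distances and a figure for the barrier.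

Now turn to the calculation. How high is the climb? The setting, unless another is named: electronic energy, ωB97M-V/def2-TZVP//B3LYP-D3(BJ)/def2-SVP, the gas phase, with a barrier measured from the reactant at its lowest located minimum. For this step the calculation arrives at a barrier of 37.5 kcal/mol above the reactant at its lowest located minimum, in electronic energy at ωB97M-V/def2-TZVP//B3LYP-D3(BJ)/def2-SVP in the gas phase. The blind forecast of 36.0 kcal/mol for the barrier in electronic energy above the reactant at its lowest located minimum at ωB97M-V/def2-TZVP//B3LYP-D3(BJ)/def2-SVP in the gas phase was 1.5 kcal/mol too low, which counts as a hit.

And the balance of the whole step? Between its two ends stands a reaction energy of -0.6 kcal/mol between the reactant and the product, each at its lowest located minimum, in electronic energy at ωB97M-V/def2-TZVP//B3LYP-D3(BJ)/def2-SVP in the gas phase.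

What does the path look like? The path runs in one stage, and its saddle point has a single imaginary frequency of 1632i cm-1.

Take the bond that the hydrogen leaves. You begin with an H6-C6 distance of 1.10 Å at the reactant end of the path. The optimised saddle point has an H6-C6 distance of 1.43 Å at the transition state. The forecast of 1.42 Å for H6-C6 was 0.01 Å too short, which counts as a hit.

Where does the new bond stand? The same structure has an H6-C7 distance of 1.44 Å. The forecast of 1.45 Å for H6-C7 was 0.01 Å too long, which counts as a hit. The journey ends with an H6-C7 distance of 1.10 Å at the product end of the path.

Now for the look of the transition state. By bond order is meant the Wiberg bond order in the IAO basis, by charge the IAO charge, at B3LYP-D3(BJ)/def2-SVP. The moving hydrogen shares a bond order of 0.46 for H6-C6 at the transition state and a bond order of 0.46 for H6-C7. What about the carbon frame? Two of its bonds carry a bond order of 1.36 for C6-C1 and a bond order of 1.42 for C2-C5. The other two carry a bond order of 1.43 for C1-C2 and a bond order of 1.36 for C5-C7.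

What do the charges do? For the moving hydrogen you find H6 with a charge of 0.15 e at the reactant end of the path, and then H6 with a charge of 0.15 e at the transition state. On the carbon it leaves you find C6 with a charge of -0.39 e at the reactant end of the path, and then C6 with a charge of -0.37 e at the transition state. On the carbon it reaches you find C7 with a charge of -0.31 e at the reactant end of the path, and then C7 with a charge of -0.37 e at the transition state.

How far have the two bonds to hydrogen come? Along the path H6-C6 and H6-C7 change together, with a synchronicity of 0.97 at the transition state. H6-C6 stands at 51% of its change in bond order at the transition state. H6-C7 stands at 48% of its change in bond order. On average the two forming and breaking bonds stand at 50% of their change in bond order. The blind forecast that the transition state would be central holds: the transition state is central.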